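The forecaster could see the two drawn structures, the list of bonds that change, and the method to be used; it could see no energy, no length and no bond order. The reactant `C=[C:8]=[C:2](N)[C:5](C)(O)[OH:7]` is an allene whose inner carbon C2 bears an amino group and the carbon C5. C5 in turn carries a methyl group and two hydroxyl groups, one of them with the oxygen O7. In the product `C=[C:8]([OH:7])/[C:2](N)=[C:5](\C)O` the hydroxyl group of O7 stands on C8, the central carbon of the former allene. The bond C8-O7 forms and the bond C5-O7 breaks. C2-C8 drops to a single bond, and C2-C5 rises to a double bond. The reacting atoms C5, C2, C8 and O7 close a ring of four atoms at the transition state, with the oxygen bridging the two carbons.

The forecaster reasoned that a hydroxyl shift across three carbons through so small a ring should be costly, with poor orbital overlap in the bridged arrangement. It expected two features to soften that cost. The second hydroxyl group on C5 was thought to stabilise the positive charge that would develop there as O7 departs. The amino group on C2 was expected to feed electron density into the allene and to stabilise the emerging double bond through conjugation. The forecaster judged that the conjugated product should make the step release energy, and it reasoned that this would pull the barrier down. For the geometry, the forecaster pictured the oxygen roughly midway between its two carbons, and it expected the breaking bond to be the slightly shorter of the two. It assumed that the small ring would keep both distances long, and it guessed a central transition state.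

The geometry comes first. At the start, the optimised structure has C5-O7 at 1.40 Å at the reactant end of the path. The saddle point shows C8-O7 at 1.78 Å at the transition state. For the forming bond, the forecast of 2.05 Å for C8-O7 was 0.27 Å too long. The bond to the old carbon is found as C5-O7 at 1.79 Å. The forecast of 1.95 Å for C5-O7 was 0.16 Å too long.

How far have the two bonds come at this point? Here by bond order is meant the Wiberg bond order in the IAO basis, by charge the IAO charge. According to the calculation, C8-O7 has made 48% of its change in bond order at the transition state, and C5-O7 has made 48% of its change in bond order. On the position of the saddle point along the path, the blind forecast that the transition state would be central holds: the saddle point is central.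

The height of the saddle point remains. As a convention, what follows is electronic energy at B3LYP-D3(BJ)/def2-SVP in the gas phase wherever nothing else is named, with each barrier counted from the minimum at the reactant end of the path. The migration of O7 meets a barrier in electronic energy above the minimum at the reactant end of the path at B3LYP-D3(BJ)/def2-SVP in the gas phase that comes to 51.1 kcal/mol. Set against this number, the blind forecast of 37.0 kcal/mol for the barrier in electronic energy above the minimum at the reactant end of the path at B3LYP-D3(BJ)/def2-SVP in the gas phase was 14.1 kcal/mol too low.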